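Start with what hangs on the ring in `N#Cc1cccc([C:6]2=[CH:3][CH2:2][S:5](=O)(=O)[CH2:8]2)c1`. It is a five-membered ring of four carbons and one sulfur. The sulfur, S5, carries two oxygens and sits between two methylene carbons, C2 and C8. C8 is bonded to C6, and C6 carries the aryl ring with the cyano group on it. C6 also has its double bond to C3, a carbon that carries one hydrogen and is bonded to C2. So the two methylene carbons have different neighbours: C8 stands next to the carbon with the aryl ring, and C2 stands next to the carbon with the hydrogen.

The product side is just as easy to read. Out come the diene `[CH2:2]=[CH:3][C:6](=[CH2:8])c1cccc(C#N)c1` and `O=[S:5]=O`. C2-S5 and C8-S5 break, and the sulfur leaves with both its oxygens. C2-C3 rises to a double bond, C6-C8 rises to a double bond, and C3-C6 drops to a single bond. The aryl ring stays on C6 throughout.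

What could one say from these drawings alone? The forecaster pictured this as the reverse of a cheletropic addition. It expected a concerted path of one stage through a single transition state. The forecaster reasoned, mistakenly, that the stretching C8-S5 bond would leave character on C8 that the aryl ring on C6 could spread out; that ring sits on the middle carbon of the resulting allyl unit, where it cannot do so. The forecaster reasoned, also mistakenly, that C2 would get no such help from C3; in fact character on C2 can spread through the C3-C6 double bond into the aryl ring. From those mistaken premises, the forecaster expected C8-S5 to change before C2-S5. The forecaster argued that both carbon-sulfur bonds would have to break in good part before the conjugation of the diene paid anything back. It expected that cost to set the height of the barrier. The same argument should put the transition state in the central part of the path.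

Now to the calculation. Unless something else is named, an energy here is an electronic energy at B3LYP-D3(BJ)/def2-SVP in the gas phase, and a barrier is counted from the minimum at the reactant end of the path. The bond orders are of Wiberg's kind, in the IAO basis.

On the way up, the pair of bonds to S5 is the thing to keep an eye on, with lengths and bond orders side by side. 26% into the stretch of the path in which the bonds change, the electronic energy at B3LYP-D3(BJ)/def2-SVP in the gas phase stands at 15.0 kcal/mol above the minimum at the reactant end of the path; C2-S5 is 2.15 Å long (bond order 0.52), C8-S5 is 1.98 Å long (0.62).

Where does the highest point of the path lie? The transition state comes at 48% of the stretch of the path in which the bonds change. The blind forecast that the transition state would be central holds: judged by how far the bond changes have come, the transition state is central.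

How high is that point? The climb comes out as a 19.9 kcal/mol barrier in electronic energy above the minimum at the reactant end of the path at B3LYP-D3(BJ)/def2-SVP in the gas phase. Right beside it stands a 33.2 kcal/mol barrier in electronic energy above the minimum at the reactant end of the path at ωB97M-V/def2-TZVP//B3LYP-D3(BJ)/def2-SVP in the gas phase. On that height, the blind forecast of 32.0 kcal/mol for the barrier in electronic energy above the minimum at the reactant end of the path at B3LYP-D3(BJ)/def2-SVP in the gas phase lies 12.1 kcal/mol over the calculated value.

Do the two carbon-sulfur bonds go together or one after the other? Take each bond on its own. C2-S5 is half changed at 41% of the stretch of the path in which the bonds change. C8-S5 is half changed at 51% of that stretch. On the sequence, the blind forecast that C8-S5 would change before C2-S5 along the path has the numbers leaning against it: they put C2-S5 ahead, though not by enough on every measure for a firm call.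

Past the saddle point, the same pair of bonds is worth a last look on the way to the two products. 75% into the stretch of the path in which the bonds change, the electronic energy at B3LYP-D3(BJ)/def2-SVP in the gas phase stands at 14.3 kcal/mol above the minimum at the reactant end of the path; C2-S5 is 2.70 Å long (bond order 0.10), C8-S5 is 2.49 Å long (0.17).

What the whole path looks like is the last thing to settle. The blind forecast that the path would run in one stage holds: the path has a single stage.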